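Student: This selenoxide has a pentafluoroethyl group on its alkene carbon. What does it turn into, and how high is the climb?

Tutor: Let us begin with what the drawing tells us, and go through it atom by atom. The reaction is `C[Se@@:9]([CH2:1][C:4](C(F)(F)C(F)(F)F)=[CH2:5])=[O:6]>>C[Se:9][O:6][CH2:5][C:4](C(F)(F)C(F)(F)F)=[CH2:1]`. On the left, Se9 carries three things: a methyl group, the oxygen O6 and the methylene carbon C1. C1 is joined to C4, the alkene carbon that bears the pentafluoroethyl group, and C4 is joined by its double bond to the methylene end C5. So O6 and C5 are the two ends of a chain that runs O6, Se9, C1, C4, C5.

On the right, the same atoms are linked differently. O6 now stands between Se9 and C5, Se9 keeps its methyl group, and the double bond lies between C4 and C1. The pentafluoroethyl group stays on C4. C1, which starts as a methylene carbon on Se9, ends as the methylene end of the new double bond, and C5 trades its double bond for the bond to O6.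

Comparing the two sides, C5-O6 is the new bond and C1-Se9 breaks. C4-C1 rises to a double bond, C5-C4 drops to a single bond, and Se9-O6 drops to a single bond. The step drawn here, read from left to right, is a [2,3]-sigmatropic rearrangement of an allylic sulfoxide or selenoxide (the Mislow-Evans type). At the transition state the reacting atoms form a ring of five atoms.

Two conventions now, for the walk along the path. Energies are given in electronic energy at B3LYP-D3(BJ)/def2-SVP in the gas phase, unless something else is named, and a barrier is counted from the minimum at the reactant end of the path. Also, by bond order is meant the Wiberg bond order in the IAO basis. The path has a single stage.

Start with C5-O6 and C1-Se9. At 1% of the stretch of the path in which the bonds change the electronic energy at B3LYP-D3(BJ)/def2-SVP in the gas phase is 1.0 kcal/mol above the minimum at the reactant end of the path, with C5-O6 at 2.78 Å (bond order 0.06), C1-Se9 at 2.08 Å (0.75).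

Where does the transition state lie? The transition state comes at 46% of the stretch of the path in which the bonds change. Judged by how far the bond changes have come at the transition state, 38% on average (under 40% early, over 60% late), the transition state is early; the per cent of the stretch says where it lies on the way, which is another measure.

How high does it stand? The climb comes out as a barrier of 7.2 kcal/mol in electronic energy above the minimum at the reactant end of the path at B3LYP-D3(BJ)/def2-SVP in the gas phase. Beside it stands a barrier of 14.9 kcal/mol in electronic energy above the minimum at the reactant end of the path at ωB97M-V/def2-TZVP//B3LYP-D3(BJ)/def2-SVP in the gas phase.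

Now return to C5-O6 and C1-Se9. At 74% of the stretch of the path in which the bonds change the electronic energy at B3LYP-D3(BJ)/def2-SVP in the gas phase is 3.3 kcal/mol below the minimum at the reactant end of the path, with C5-O6 at 1.56 Å (bond order 0.83), C1-Se9 at 2.62 Å (0.20). The point at 74% of that stretch is not the path's end: its energy stands 14.0 kcal/mol above the minimum at the product end of the path. The step has a reaction energy in electronic energy between the minima at the two ends of the path at B3LYP-D3(BJ)/def2-SVP in the gas phase that comes to -17.3 kcal/mol.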